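`C/[N+:2]([CH2-:3])=[CH:4]\C#N.N#CC[N:5]=[CH2:8]`

I have to make two bonds, C4-N5 and C3-C8, in this step: `C/[N+:2]([CH2-:3])=[CH:4]\C#N.N#CC[N:5]=[CH2:8]>>C[N:2]1[CH2:3][CH2:8][N:5](CC#N)[C@@H:4]1C#N`. No bond is drawn as breaking. N5-C8, drawn double in the imine, drops to a single bond, and so does N2-C4, drawn double in the ylide. As drawn, from left to right, this step is a 1,3-dipolar cycloaddition of an azomethine ylide to an imine.

I read the partners atom by atom. In the ylide, C3 is the methylene end and bears the formal negative charge. N2 bears the methyl group and the formal positive charge. C4 bears a cyano group and a hydrogen. In the imine, C8 is the methylene end. N5 bears the cyanomethyl group. So C3 meets C8, and C4 meets N5.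

I check that against the drawn product. N2 keeps its methyl group and stands in the ring between C3 and C4. N5 keeps its cyanomethyl group and stands between C4 and C8. C4 is bonded to N2, N5, its cyano carbon and a hydrogen, and it is drawn as a stereocentre. The drawn product holds a five-membered ring and carries no formal charge.

That settles the atoms. The energies and the bond lengths along the way are still open, and I take the path from the reactant end. What follows is electronic energy at B3LYP-D3(BJ)/def2-SVP in the gas phase, with each barrier counted from the complex of the two partners, wherever nothing else is named. By bond order is meant the Wiberg bond order in the IAO basis, by charge the IAO charge. I put my eye on C4-N5 and C3-C8. In the calculation, 26% into the stretch of the path in which the bonds change, the electronic energy at B3LYP-D3(BJ)/def2-SVP in the gas phase stands at 5.5 kcal/mol above the complex of the two partners; C4-N5 is 2.62 Å long (bond order 0.12), C3-C8 is 2.41 Å long (0.20).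

Where does the transition state lie? The transition state lies at 41% of the stretch of the path in which the bonds change. How high does it stand? The computed path has a barrier that comes to 7.0 kcal/mol above the complex of the two partners, in electronic energy at B3LYP-D3(BJ)/def2-SVP in the gas phase. Beside it stands a barrier that comes to 8.7 kcal/mol above the complex of the two partners, in electronic energy at ωB97M-V/def2-TZVP//B3LYP-D3(BJ)/def2-SVP in the gas phase. What position does that give the transition state? Early or late is judged here by the bond orders: on average the two forming bonds have come 31% of their way at the transition state (early under 40%, late over 60%), which makes it early; the place on the way, in per cent of the stretch, is a second measure. The path runs in one stage.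

Now I go back to C4-N5 and C3-C8. Along the computed path, 97% into the stretch of the path in which the bonds change, the electronic energy at B3LYP-D3(BJ)/def2-SVP in the gas phase stands at 26.0 kcal/mol below the complex of the two partners; C4-N5 is 1.70 Å long (bond order 0.82), C3-C8 is 1.55 Å long (0.98). At 97% of that stretch the path is not yet at its end: the energy there lies 10.4 kcal/mol above the minimum at the product end of the path. The calculation gives a reaction energy that comes to -36.4 kcal/mol between the minima at the two ends of the path, in electronic energy at B3LYP-D3(BJ)/def2-SVP in the gas phase. For steps of this kind the more reliable ωB97M-V/def2-TZVP puts the reaction energy about 8 kcal/mol lower than B3LYP-D3(BJ)/def2-SVP does, which would make it about -44 kcal/mol for this step.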